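A: Here is the drawing: `CCCCCOC(=O)CC[C:2](CN)=[O:3].[IrH+:7]<-1<-2<-3<-45(<-[c]6(C)[c]4(C)[c]3(C)[c]2([c-]61C)C)<-[NH2:6]CC[N:5]5S(=O)(=O)C>>CCCCCOC(=O)CC[C@@H:2](CN)[OH:3].[Ir+:7]<-1<-2<-3<-45([NH:6]CC[N:5]5S(=O)(C)=O)<-[c]5([c]4(C)[c-]1(C)[c]3(C)[c]25C)C`. From the pentyl end, the chain reaches an ester oxygen, then the ester carbonyl, then two methylene groups, and then C2, which carries O3 and an aminomethyl group.

B: And in the other partner, what sits on the metal?

A: In the starting complex Ir7 bears pentamethylcyclopentadienyl and a mesylated ethylenediamine. Ir7 also holds H7, and H6 sits on N6.

B: The whole is neutral, as the charges drawn on the metal and on its ring cancel. The two drawn molecules make up one complex at the start and at the end.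

A: What happens here is the reduction of a carbonyl group by an iridium hydride and the amine bound beside it.

B: H7 and H6 are the atoms to follow. Coordinates and energies were taken from OrbMol v2, which is a neural network potential.

A: By the drawing, C2-H7 and O3-H6 form while Ir7-H7 and N6-H6 break.

B: The forecaster saw the drawing, the kind of step, the method and a note on the starting form, but no number. It took the ring of methyl-bearing carbons as a strong donor that made H7 a good hydride, and it took N6-H6 as acidified by the metal and by the neighbouring sulfonyl-bearing N5, with both hydrogens crossing in one concerted outer-sphere transfer while the ketone stayed off the metal. It judged C2 a plain dialkyl carbonyl carbon, less electrophilic than an aryl ketone (a mistaken ranking, as conjugation usually makes an aryl ketone the less electrophilic of the two), with the aminomethyl group withdrawing only slightly, and it let the free amine and the ester stabilise start, saddle and end about equally. It pictured the start as a hydrogen-bonded encounter complex with O3 held by N6-H6, and it counted only the electronic cost of moving hydride, with no entropy penalty. It saw hydride running ahead of the proton, with H7 only partly off the metal and well on its way to C2, and with H6 still mostly on N6. For the end it pictured an amido complex helped by the nitrogen feeding electrons to the metal and by the alcohol held to N6, and it let the new carbon-hydrogen and oxygen-hydrogen bonds offset the lost carbonyl pi bond and metal hydride, which made the step slightly exothermic.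

A: Now the calculation, with the geometry first. Before the step Ir7-H7 is 1.59 Å, at the transition state 1.88 Å. The guess of 1.75 Å for Ir7-H7 at the saddle came out 0.13 Å too short.

B: At the saddle point C2-H7 is 1.23 Å, after the step 1.10 Å. The guess for C2-H7 at the saddle point, 1.52 Å, came out 0.29 Å too long.

A: N6-H6 passes from 1.02 Å before the step to 1.19 Å at the transition state. O3-H6 is 0.98 Å after the step. No length is given for O3-H6 at the saddle point, where the method is less sure.

B: The hydride still bridges metal and carbon at the saddle point, nearer to carbon, while the proton is on the move. O3-C2 measures 1.33 Å at the saddle, against 1.22 Å before the step and 1.42 Å after the step. Ir7-N6 passes from 2.15 Å before the step to 2.09 Å in the transition state and to 1.99 Å after the step. Before the step Ir7-N5 is 2.15 Å, at the transition state 2.09 Å, after the step 2.01 Å. The angle Ir7-H7-C2 measures 154° in the transition structure, and at the transition state the angle N6-H6-O3 comes to 166°.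

A: OrbMol v2 imitates ωB97M-V/def2-TZVPD; a small network taught at this level on similar steps corrected its electronic energies.

B: How tall is the barrier?

A: The zero is the starting minimum, with gas-phase electronic energy. The path passes through a saddle point 17.6 kcal/mol above the start. Only one starting conformer and arrangement of the partners was followed.

B: On the barrier the forecaster said 10.0 kcal/mol, which is 7.6 kcal/mol too low. Counted from the start, the final form is 4.1 kcal/mol higher. That leaves 13.5 kcal/mol for the reverse step.

A: For end minus start the forecast was -3.0 kcal/mol, 7.1 kcal/mol too low. The electronic energies hold no zero-point energy, and a hydrogen moves in this step.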